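Start with the groups on the reacting atoms, which you can read straight off the drawing: `C=[C:8]1[CH-:2][C@@H:5](C)[N@@H+:1]1N>>C=[C:8](/[CH:2]=[CH:5]\C)[NH:1]N`. In this step a carbon-nitrogen bond breaks and a carbon-carbon single bond becomes a double bond; the steps of its class, steps that start from one molecule, taken from a public data set and computed anew, all share this pattern of bonds between the same elements. The class takes in which changing bonds share an atom and leaves out all else in a structure; in size the members go up to 10 non-hydrogen atoms.

What do you have in the reactant? A four-membered ring of three carbons and one nitrogen, with a methylene group doubly bonded to one ring carbon. Which atom carries what? N1 bears a hydrogen and an amino group, carries the formal positive charge, and is bonded to C8 and C5. C8 is the ring carbon that holds the methylene group. C2 stands between C8 and C5, with one hydrogen and the formal negative charge. C5 bears a hydrogen and a methyl group. The two formal charges cancel, so the molecule is neutral overall.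

What has to happen? N1-C5 breaks, and that opens the ring. C2-C5 rises to a double bond, joining the carbon that bore the negative charge to the carbon that bears the methyl group. What do you get? An open-chain, uncharged diene: C2 and C5 are now joined by a cis double bond, and N1, with no charge, has C8 as its only carbon neighbour.

On geometries from B3LYP-D3(BJ)/def2-SVP throughout: electronic energies in the gas phase, with barriers from the minimum at the reactant end of the path. -0.7 kcal/mol: by so much this step's barrier moves from M06-2X/def2-TZVP, 14.2 kcal/mol, to ωB97M-V/def2-TZVP, 13.5 kcal/mol. The class's own record, 87 steps computed alike: a median move of -0.9 kcal/mol, eight of ten from -1.5 kcal/mol to -0.3 kcal/mol: this step lies inside that span. For a next step of this class computed alike, add the class's median to its barrier at M06-2X/def2-TZVP and allow 0.6 kcal/mol either way for the barrier at ωB97M-V/def2-TZVP: the sum lay that near in eight of ten or more of the steps counted. With nothing added this step's barriers at M06-2X/def2-TZVP and at ωB97M-V/def2-TZVP lie 0.7 kcal/mol apart; the class's median added gives a sum of 13.3 kcal/mol, 0.2 kcal/mol away: within the allowance. The 87 steps counted include this step.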